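The reaction as drawn puts the groups beside the reacting atoms in plain view: `C[C:7](=[O:10])[C:8](C1OCCO1)=[C:4]=[O:6].FC(F)(F)[CH:2]=[O:5]>>C[C:7]1=[C:8](C2OCCO2)[C:4](=[O:6])[O:5][C@@H:2](C(F)(F)F)[O:10]1`.

As drawn, from left to right, this step is a [4+2] cycloaddition of an alpha-oxoketene with a carbonyl compound to a 1,3-dioxin-4-one.

Take the oxoketene partner atom by atom. Its acetyl group has C7 bearing a methyl group and a double bond to O10, and a single bond joins C7 to C8. C8 carries a five-membered ring with two oxygens in it, attached through the ring carbon that stands between those two oxygens, and C8 has a double bond to C4. C4 is the ketene carbon: it has double bonds to C8 and to O6, and no other group. The second molecule is trifluoroacetaldehyde. Its C2 bears one hydrogen and a trifluoromethyl group and has a double bond to O5. Neither molecule carries a formal charge.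

Two bonds form, and each joins one molecule to the other: O10-C2 is a new bond, and C4-O5 is a new bond. No bond breaks as drawn. O10-C7 drops to a single bond, C7-C8 rises to a double bond, C8-C4 drops to a single bond, and C2-O5 drops to a single bond. C4-O6 is drawn double on both sides of the arrow.

What is new in the product is a six-membered ring holding four carbons and two oxygens. C2 now bears two oxygens, along with its hydrogen and its trifluoromethyl group, and is drawn as a stereocentre of one configuration. C4 is now a carbonyl carbon with a ring oxygen on it.

On geometries from B3LYP-D3(BJ)/def2-SVP throughout: electronic energies in the gas phase, with barriers from the complex of the two partners. Counted from the separated molecules this step's barrier at B3LYP-D3(BJ)/def2-SVP is negative, -3.3 kcal/mol: the two first bind to a complex 11.1 kcal/mol below them, and the saddle point still lies below where they started; so the barriers here count from that complex. The depth of the complex is no sharp number here: in a double-zeta basis close partners borrow each other's basis functions, and that lowers both the complex and the transition state by a few kcal/mol against the separated molecules. 7.8 kcal/mol at B3LYP-D3(BJ)/def2-SVP, 9.2 kcal/mol at B3LYP-D3(BJ)/def2-TZVP: this step's barrier moves by +1.4 kcal/mol between the two. Its class, 248 steps computed alike, has a median of +1.7 kcal/mol for that change, with eight of ten from +0.8 kcal/mol to +2.4 kcal/mol: this step lies inside that span. In eight of ten or more of these steps the class's median, added to the barrier at B3LYP-D3(BJ)/def2-SVP, gave the barrier at B3LYP-D3(BJ)/def2-TZVP to within 0.9 kcal/mol: on a next step of the class computed alike allow for that much. For this step the sum is 9.5 kcal/mol and the barrier at B3LYP-D3(BJ)/def2-TZVP 9.2 kcal/mol: 0.3 kcal/mol apart, within the allowance; taken as it is, the barrier at B3LYP-D3(BJ)/def2-SVP misses that at B3LYP-D3(BJ)/def2-TZVP by 1.4 kcal/mol; this step is one of the 248 steps counted.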